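How high is the barrier for this step? We put the drawing on the board and read it before we reach for any energy.

`[CuH:1]<-1<-2(<-[P](C)(c3c([P]2(C)C)cccc3)C)<-[CH:3]([C@@]2(C)CC[C@]34OC(=O)[C@@H]5[C@@]4(OC(C3=C2)=O)CCCC5(C)C)=[CH2:4]1>>[Cu:1]<-1(<-[P](C)(C)c2ccccc2[P]1(C)C)[CH2:4][CH2:3][C@]1(C)C=C2[C@]3([C@@]4(OC2=O)[C@H](C(C)(C)CCC4)C(O3)=O)CC1`

On the metal we find H1 and the alkene C3-C4, held side-on. In the starting complex Cu1 holds bis(dimethylphosphino)benzene. The alkene is a vinyl group: C4 is its terminal methylene, and C3 bears a hydrogen and a quaternary ring carbon with a methyl group. That carbon belongs to a polycyclic frame carrying lactone rings and a ring alkene. The step is the shift of a hydride from copper to the inner carbon of a bound alkene. As the drawing has it, C3-H1 forms, and Cu1-H1 and Cu1-C3 break. Reading across to the right-hand side, we see Cu1 on C4 alone, with the phosphorus atoms still in place, and C3 now a methylene between C4 and the ring carbon. Coordinates and energies rest on OrbMol v2, a neural network potential; it was trained to reproduce ωB97M-V/def2-TZVPD, and geometries and energies carry a correction from a small network, which learned at that level from related steps but from none that leave copper on the end carbon.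

The drawing leaves us some questions. Which way round does the alkene add? The drawing set the direction of addition, the calculation did not find it, and the direction that puts Cu1 on C3 is not part of this account. Does another part of the frame take part? No other reactive group of the molecule was tested. Which spin state do we take? The complex was treated as a singlet throughout.

Now for the shape, and what do the bonds at copper look like as H1 travels? Cu1-H1 is 1.58 Å at the start and 1.61 Å at the saddle, and Cu1-C3 runs from 2.14 Å at the start to 2.11 Å at the transition state. Turning to the carbon side, C3-H1 stands at 1.64 Å at the saddle point, and C3-C4 is 1.37 Å at the start and 1.42 Å in the transition state. Bond lengths at the end are left out, as too few were checked.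

Now we write the energies on the board. Counting starts at the first minimum, with gas-phase electronic energy. The climb takes us to a saddle point 10.1 kcal/mol above the start. The barrier comes from one initial conformer. The step ends 11.9 kcal/mol below its start, and from there we read 22.0 kcal/mol for the reverse step. Zero-point energy is left out of the electronic energies, and a hydrogen moves in this step.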